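In `N#C[C:1]([CH:3]=[CH2:5])=[CH2:8].C[C:4](c1ccco1)=[S:7]>>C[C@:4]1(c2ccco2)[CH2:5][CH:3]=[C:1](C#N)[CH2:8][S:7]1` the bonds to be made are C5-C4 and C8-S7. As drawn, from left to right, this step is a hetero-Diels-Alder reaction of a diene with a thiocarbonyl compound. C4-S7 drops to a single bond. C5-C3 drops to a single bond, C1-C8 drops to a single bond, and C3-C1 rises to a double bond. No pair of atoms comes apart in the drawing. The new ring holds six atoms, C4, C5, C3, C1, C8 and S7, with the methyl group and the furan ring on C4 and the cyano group on C1. At the saddle point of the step, endo in shape, the reacting atoms form a ring of six atoms.

How high is that saddle point? Which kind of energy is quoted, and from which zero is it counted? Unless the sentence names something else, read every energy as electronic energy at ωB97M-V/def2-TZVP on geometries from B3LYP-D3(BJ)/def2-SVP in the gas phase and every barrier as measured from the separated molecules. Bare electronic energy is the plain starting value, and the calculation gives a 10.7 kcal/mol barrier in electronic energy above the separated molecules at ωB97M-V/def2-TZVP//B3LYP-D3(BJ)/def2-SVP in the gas phase. Zero-point vibration is the next term to enter, and with it the step shows a 12.1 kcal/mol barrier in electronic energy with zero-point energy above the separated molecules at ωB97M-V/def2-TZVP//B3LYP-D3(BJ)/def2-SVP in the gas phase. The thermal terms of the enthalpy come next, in an 11.4 kcal/mol barrier in enthalpy above the separated molecules at ωB97M-V/def2-TZVP//B3LYP-D3(BJ)/def2-SVP in the gas phase. Free energy then brings a 26.2 kcal/mol barrier in free energy (harmonic, 1 atm) above the separated molecules at ωB97M-V/def2-TZVP//B3LYP-D3(BJ)/def2-SVP in the gas phase. The low vibrational modes can be treated in a second way, and that free energy comes to a 26.6 kcal/mol barrier in free energy (low modes after Grimme, 1 atm) above the separated molecules at ωB97M-V/def2-TZVP//B3LYP-D3(BJ)/def2-SVP in the gas phase.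

For dissolved molecules the standard state of a free energy is a fixed reference concentration, the molar one, in place of a fixed reference pressure. That choice of reference gives a 24.3 kcal/mol barrier in free energy (harmonic, 1 M) above the separated molecules at ωB97M-V/def2-TZVP//B3LYP-D3(BJ)/def2-SVP in the gas phase. Its low-mode counterpart is a 24.7 kcal/mol barrier in free energy (low modes after Grimme, 1 M) above the separated molecules at ωB97M-V/def2-TZVP//B3LYP-D3(BJ)/def2-SVP in the gas phase.

So far every count has begun at the separated molecules. The two partners can also settle into a complex, and the count can begin at that minimum. From there the step shows a 14.7 kcal/mol barrier in electronic energy above the complex of the two partners at ωB97M-V/def2-TZVP//B3LYP-D3(BJ)/def2-SVP in the gas phase. The same complex as zero appears in an 18.8 kcal/mol barrier in free energy (harmonic, 1 M) above the complex of the two partners at ωB97M-V/def2-TZVP//B3LYP-D3(BJ)/def2-SVP in the gas phase. How far apart do the two zeros lie? Counted from the complex of the two partners the barrier in electronic energy at B3LYP-D3(BJ)/def2-SVP in the gas phase is 6.3 kcal/mol higher than counted from the separated molecules. The depth of the complex is no sharp number here: in a double-zeta basis close partners borrow each other's basis functions, and that lowers both the complex and the transition state by a few kcal/mol against the separated molecules.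

Where does the step lead? The ring closure has a -30.3 kcal/mol reaction energy in electronic energy between the minima at the two ends of the path at ωB97M-V/def2-TZVP//B3LYP-D3(BJ)/def2-SVP in the gas phase. The same step has a -23.7 kcal/mol reaction energy in electronic energy between the minima at the two ends of the path at B3LYP-D3(BJ)/def2-SVP in the gas phase.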